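`CC[N:1]=[N+:9]=[N-:7].C[C:5](C1CC1)=[CH2:6]`

Two groups sit on the alkene carbon C5 of `[CH2:6]=[C:5](C)C1CC1`, a methyl group and a cyclopropyl ring, while C6 is a bare methylene end. With the azide `CCN=[N+]=[N-]` the reaction is drawn as `CC[N:1]=[N+:9]=[N-:7].C[C:5](C1CC1)=[CH2:6]>>CC[N:1]1[N:9]=[N:7][CH2:6][C@:5]1(C)C1CC1`. Two bonds form, N1-C5 and N7-C6, and a ring of five atoms closes that holds N1, N9, N7, C6 and C5. The second member uses the partner `[CH2:6]=[C:5](C)C=O`, with a formyl group on C5 in place of the cyclopropyl ring, and the azide stays the same. The one change sits directly on an atom that gains a bond.

The forecaster reasoned that the cyclopropyl ring would be a weak donor and would help an alkyl azide only a little. It reasoned that the formyl group should lower the empty orbital of the alkene and should leave C6 poor in electrons, where N7 would attack. The forecaster expected a lower barrier for the formyl member by a moderate gap, since alkyl azides should respond only moderately to such activation.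

The level is ωB97M-V/def2-TZVP//B3LYP-D3(BJ)/def2-SVP in the gas phase, the energies are given in electronic energy and a barrier is counted from the separated molecules, unless something else is named. The blind forecast that the formyl member would have the lower barrier holds: the barrier in electronic energy above the separated molecules at ωB97M-V/def2-TZVP//B3LYP-D3(BJ)/def2-SVP in the gas phase for the cyclopropyl member, 20.0 kcal/mol, is higher than that for the formyl member, 17.8 kcal/mol. In the calculation, the barrier in electronic energy above the separated molecules at ωB97M-V/def2-TZVP//B3LYP-D3(BJ)/def2-SVP in the gas phase of the cyclopropyl member lies 2.2 kcal/mol above that of the formyl member. On the size of this gap, the blind forecast of 3.5 kcal/mol for the gap by which the formyl member would lie below the other, both barriers taken in electronic energy above the separated molecules at ωB97M-V/def2-TZVP//B3LYP-D3(BJ)/def2-SVP in the gas phase, came out 1.3 kcal/mol too large, which counts as a hit.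

For the progress of each bond, the bond orders are of Wiberg's kind, in the IAO basis, at B3LYP-D3(BJ)/def2-SVP. The transition state is early in both members. The transition state of each member holds the reacting atoms in a ring of five atoms, and that of the formyl member is s-trans. The varied group stands on C5. The bond to ask about next is therefore N1-C5. The two members are about the same in the N1-C5 distance and the share of its change in bond order that N1-C5 has made, all at the transition state. The other new bond joins N7 to the methylene carbon C6, at the far end of the double bond from the varied group. For this bond, N7-C6 at the transition state of the formyl member, 2.02 Å, is shorter than that bond at the transition state of the cyclopropyl member, 2.12 Å, and the share of its change in bond order that N7-C6 has made at the transition state of the formyl member, 45%, is larger than that at the transition state of the cyclopropyl member, 38%. For the pair of forming bonds in each member, N7-C6 at the transition state of the formyl member, 2.02 Å, is shorter than N1-C5, 2.18 Å, and N1-C5 at the transition state of the cyclopropyl member, 2.20 Å, is longer than N7-C6, 2.12 Å.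

At the end of the step stand the two ring products, and the reaction energy in electronic energy between the separate, relaxed molecules of the two sides at ωB97M-V/def2-TZVP//B3LYP-D3(BJ)/def2-SVP in the gas phase for the formyl member, -27.9 kcal/mol, is higher than that for the cyclopropyl member, -30.6 kcal/mol. Beside the barriers above stands a second pair: the barrier in electronic energy above the separated molecules at B3LYP-D3(BJ)/def2-SVP in the gas phase for the cyclopropyl member, 13.7 kcal/mol, is higher than that for the formyl member, 11.3 kcal/mol. And the N7-C6 distance at the transition state: does it go along with the barrier here?

In this pair the lower barrier in electronic energy above the separated molecules at ωB97M-V/def2-TZVP//B3LYP-D3(BJ)/def2-SVP in the gas phase goes with the shorter N7-C6 distance at the transition state.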